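What can be read off the drawing before any number is asked for? The reactant `C/[C:2](=[N:5]\N)[NH:1][C:4](=O)O` has a central carbon, C2, that bears a methyl group and two nitrogens. N1 carries a hydrogen and the carboxyl carbon C4, which itself holds a carbonyl oxygen and a hydroxyl group. N5 is drawn with a double bond to C2 and bears an amino group. In the product `[H]/[N:1]=[C:2](\C)[N:5](N)[C:4](=O)O` the carboxyl group sits on N5. So C4-N5 forms and N1-C4 breaks. The drawn double bond moves as well: N1-C2 rises to a double bond and C2-N5 drops to a single bond. The reacting atoms N1, C2, N5 and C4 make a ring of four atoms at the transition state.

What would one expect from this alone? The forecaster reasoned that N5 should be nucleophilic, since the amino group next to it puts a second lone pair at its side. It reasoned that C4 should be electrophilic, though damped by donation from its hydroxyl oxygen. The forecaster expected the attack of N5 on C4 to come ahead of the loss of the old bond to N1. It thought the ring too small to hold a true intermediate, so the path should pass over a single saddle as one continuous stage. The forecaster pictured the carboxyl carbon roughly midway between the two nitrogens at the saddle, so it expected a central transition state. It argued that poor overlap in the small ring and interrupted conjugation should make the migration costly, and that the barrier would lie above those of ordinary hydrogen transfers.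

Before any of this is tested, two conventions have to be known. On the energies: barriers are counted from the minimum at the reactant end of the path; unless something else is named they are given in electronic energy, in the gas phase, at B3LYP-D3(BJ)/def2-SVP. On the bonds: the bond orders are of Wiberg's kind, in the IAO basis.

Where does the top of the path lie, and where does C4 stand between its two nitrogens there? The calculation gives the answer for the molecule at its summit: at 56% of the stretch of the path in which the bonds change the electronic energy at B3LYP-D3(BJ)/def2-SVP in the gas phase is 50.1 kcal/mol above the minimum at the reactant end of the path, with C4-N5 at 1.73 Å (bond order 0.55), N1-C4 at 1.76 Å (0.55). On the location: the blind forecast that the transition state would be central holds: judged by how far the bond changes have come, the transition state is central.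

How high is that, stated as a barrier? The calculation gives a barrier of 50.1 kcal/mol in electronic energy above the minimum at the reactant end of the path at B3LYP-D3(BJ)/def2-SVP in the gas phase. The second level, applied to the same geometries, gives a barrier of 47.3 kcal/mol in electronic energy above the minimum at the reactant end of the path at ωB97M-V/def2-TZVP//B3LYP-D3(BJ)/def2-SVP in the gas phase. On the height: the blind forecast of 35.0 kcal/mol for the barrier in electronic energy above the minimum at the reactant end of the path at B3LYP-D3(BJ)/def2-SVP in the gas phase came out 15.1 kcal/mol too low.

Which of the two bonds to C4 moves ahead of the other? The calculation locates each midpoint: C4-N5 reaches half of its change at 53% of the stretch of the path in which the bonds change, and N1-C4 reaches half of its change at 57% of that stretch. On the sequence: the blind forecast that C4-N5 would change before N1-C4 along the path stays open: the calculation does not settle it.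

Is there any pause on the way? On the shape of the path: the forecast that the path would run in one stage holds: along the path the bonds change in one stage.

What remains to look at is the product end, where C4 has settled on N5 and the contact to N1 is the thing to check: at 99% of the stretch of the path in which the bonds change the electronic energy at B3LYP-D3(BJ)/def2-SVP in the gas phase is 26.0 kcal/mol above the minimum at the reactant end of the path, with C4-N5 at 1.46 Å (bond order 0.90), N1-C4 at 2.51 Å (0.03).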